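How much does it cost to turn this open chain into a ring? The step as drawn is `COc1cccc(/[CH:1]=[CH:6]/[C:2](C)=[N+:3]=[N-:4])c1>>COc1cccc([C@@H:1]2[CH:6]=[C:2](C)[N:3]=[N:4]2)c1`.

The step drawn here, read from left to right, is a 1,5-electrocyclisation of a vinyldiazo compound to a 3H-pyrazole.

Read along the chain. C1 carries one hydrogen and a benzene ring with a methoxy group meta to the chain. C1 is double-bonded to C6, and C6 is joined to C2. C2 carries a methyl group and the diazo unit, with a positive charge drawn on N3 and a negative charge drawn on N4. On the right-hand side, C1 and N4 are bonded, and a five-membered ring of C1, C6, C2, N3 and N4 has closed. One bond forms: C1-N4. C1-C6 drops to a single bond, C6-C2 rises to a double bond, and C2-N3 drops to a single bond.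

That leaves three questions for the top of the climb. How far apart are C1 and N4, and how much of their bond exists? Do the other bonds shift along with it, or one at a time? Does charge pass between the two ends of the new bond?

By bond order is meant the Wiberg bond order in the IAO basis, by charge the IAO charge, at B3LYP-D3(BJ)/def2-SVP. For the new bond, the calculation has C1-N4 measuring 2.27 Å at the transition state, set beside C1-N4 measuring 1.49 Å at the product end of the path. The same structure carries a bond order of 0.38 for C1-N4 at the transition state. C1-N4 has covered 34% of the way to its product bond order. The transition state is early.

Along the chain, the computed values are a bond order of 1.35 for C1-C6 at the transition state, a bond order of 1.48 for C6-C2 and a bond order of 1.17 for C2-N3. The nitrogen pair, drawn double on both sides, stands at a bond order of 2.12 for N3-N4. Along the path the bonds change in one stage.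

Now the charges at the two ends. The nitrogen end has a charge of -0.13 e on N4 at the reactant end of the path and a charge of -0.10 e on N4 at the transition state. The carbon end has a charge of -0.17 e on C1 at the reactant end of the path and a charge of -0.18 e on C1 at the transition state.

Now the cost. Unless something else is named, an energy here is a free energy (low modes after Grimme, 1 M) at ωB97X-D/def2-SVP on geometries from B3LYP-D3(BJ)/def2-SVP in the gas phase and a barrier is counted from the minimum at the reactant end of the path. The climb comes out as a barrier of 24.7 kcal/mol at ωB97X-D/def2-SVP//B3LYP-D3(BJ)/def2-SVP in the gas phase, in free energy (low modes after Grimme, 1 M), above the minimum at the reactant end of the path.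

Where does the step end? The ring closure closes its account with a reaction energy of -7.2 kcal/mol at ωB97X-D/def2-SVP//B3LYP-D3(BJ)/def2-SVP in the gas phase, in free energy (low modes after Grimme, 1 M), between the minima at the two ends of the path.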